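`Fc1ccc([C:9]2=[C:4](F)[C:6](=[O:3])[C:7](=[O:2])[O:1]2)cc1>>[O+:2]#[C-:7].Fc1ccc([C:9](=[O:1])[C:4](F)=[C:6]=[O:3])cc1`

`CC(C)C[C:9]1=[C:4](F)[C:6](=[O:3])[C:7](=[O:2])[O:1]1>>CC(C)C[C:9]([C:4](F)=[C:6]=[O:3])=[O:1].[C-:7]#[O+:2]`

Taken from left to right as drawn, each of the two reactions is a loss of carbon monoxide from a furan-2,3-dione to an alpha-oxoketene.

One group separates the two drawings: C9 carries a 4-fluorophenyl ring in the 4-fluorophenyl member and an isobutyl chain in the isobutyl member. The left-hand side of each reaction is one molecule, a five-membered ring of O1, C7, C6, C4 and C9. C4-C9 is the double bond of that ring, C4 bears the fluorine, O3 is the carbonyl oxygen on C6, and O2 is the carbonyl oxygen on C7. The right-hand side is two molecules: carbon monoxide, made of C7 and O2, and an open chain in which C9 is a ketone carbon, C4 bears the fluorine and C6 is the ketene carbon. The atom changes are the same in both members. O1-C7 breaks and C7-C6 breaks, and these two cuts free C7 from the ring. O1-C9 rises to a double bond, C6-C4 rises to a double bond, C7-O2 rises to a triple bond, and C4-C9 drops to a single bond. The changed group sits directly on C9 on both sides: on a ring carbon at the left, on the ketone carbon at the right. C9 is thus itself an atom whose bonds change, O1-C9 and C4-C9, and it stands next to O1, one end of the broken O1-C7 bond.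

Two reaction energies within 1.0 kcal/mol of each other are too close to call; otherwise the more negative one is named as the lower; the four reaction energies are computed at B3LYP-D3(BJ)/def2-SVP for the gas phase; the same structures, optimised at B3LYP-D3(BJ)/def2-SVP, are used for both kinds of energy, and the harmonic frequencies come from that level; one definition serves both members: right-hand side less left-hand side, taken between the separate, relaxed molecules of the two sides; in the free energies the temperature is 298.15 K and each molecule is an ideal gas at 1 atm; one molecule ends as two in both reactions: translation and rotation are gained at the cost of vibration, a gain of entropy that the free energy counts and the electronic energy does not.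

The 4-fluorophenyl member has a reaction energy of 31.2 kcal/mol in electronic energy, the isobutyl member one of 28.8 kcal/mol, so that the isobutyl member lies 2.4 kcal/mol lower.

The reaction energies in free energy are 15.1 kcal/mol (the 4-fluorophenyl member) and 13.2 kcal/mol (the isobutyl member), so that the isobutyl member lies 1.9 kcal/mol lower.

The difference, the isobutyl member's reaction energy less the 4-fluorophenyl member's, is itself a reaction energy: that of a formal exchange, the isobutyl member's reaction run forwards and the 4-fluorophenyl member's run backwards.

On going from electronic energy to free energy the reaction energy of the 4-fluorophenyl member shifts by -16.1 kcal/mol, the one of the isobutyl member by -15.6 kcal/mol; the difference reads -2.4 kcal/mol in electronic energy and -1.9 kcal/mol in free energy and so changes by 0.5 kcal/mol.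

In this class, where 387 pairs of 281 reactions are counted, the median sizes are 15.7 kcal/mol for the shift of a reaction energy and 0.3 kcal/mol for the change of a difference; in eight pairs out of ten the change stays at 0.6 kcal/mol or less; a lower member can be named in electronic energy in 227 pairs: in free energy the same member is lower in 219, the other in none, and the call is too close in 8; the pairs counted for the class include this pair.

If a pair is a new one of this class, the difference in electronic energy serves as the estimate in free energy, to within 0.6 kcal/mol eight times out of ten; the ranking is kept in 219 of 227 ranked pairs; single reaction energies are shifted at least twice as much, 15.7 kcal/mol against 0.3 kcal/mol in the median; the accuracy of the harmonic treatment is not what these counts test.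

Carried over unchanged, this pair's difference would be off by 0.5 kcal/mol, within the 0.6 kcal/mol allowed; the isobutyl member stays the lower member, in electronic energy and in free energy.

How often such an estimate holds was counted on some computed cases of the class; for further cases it may hold less often.

On the same geometries the more reliable ωB97M-V/def2-TZVP gives electronic reaction energies of +23.2 kcal/mol for the 4-fluorophenyl member and +22.0 kcal/mol for the isobutyl member. In free energy, by the same corrections as above, they become +7.1 kcal/mol for the 4-fluorophenyl member and +6.4 kcal/mol for the isobutyl member, so there the two reaction energies are too close to rank.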